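`[n:3]1c(c(N(CCC)CCC)c2[c:8]([c:7]1-[c:4]1[cH:9]cc(c[c:1]1[CH2:5]C)OC)[cH:2]ccc2)C`

An isoquinoline, a pyridine ring fused to a benzene ring, is joined by a single bond from its carbon C7 to carbon C4 of a separate benzene ring. The molecule is `[n:3]1c(c(N(CCC)CCC)c2[c:8]([c:7]1-[c:4]1[cH:9]cc(c[c:1]1[CH2:5]C)OC)[cH:2]ccc2)C`. The isoquinoline also carries a methyl group beside N3 and a dipropylamino group on the next ring carbon. The separate ring carries an ethyl group at C1, with H5 on its methylene carbon, and a methoxy group opposite C4. H9 sits on C9, and the carbon beside C8 holds H2. The moving part is the bond C4-C7. The motion is a turn around the bond that joins two aromatic rings, through the plane. Next to the axis, C1 bears a methylene carbon, C9 bears a hydrogen, C8 belongs to a fused ring and N3 is bare. In the flat form C1 lines up with N3, and C9 with C8.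

The forecaster read the separate ring as ortho-monosubstituted and saw two very different flanks on its partner, one with N3, which has a lone pair and no hydrogen, and the other with C8, whose neighbouring ring holds the peri hydrogen H2. The forecaster judged this passage the easier of the two, since H9 met H2 and the ethyl group met the nitrogen, whereas the opposite passage pushed the ethyl group into H2. The barrier was split into two contributions: the contact between H9 and H2, softened by the missing hydrogen on the other flank, and the ethyl methylene forced against the nitrogen lone pair. The ethyl group was thought able to rotate its methyl out of the plane with H5 pointing toward N3, perhaps gaining a weak attraction, and the rings were thought able to splay outward at the pivot, keeping the cost moderate. The methyl and dipropylamino groups were judged too far away to matter, and the methoxy group was given only a slight effect on conjugation. At the start, the ethyl and peri contacts were taken to hold the rings far from coplanar, though short of perpendicular.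

A neural network potential named OrbMol v2 yielded both energies and geometries. The angle between the two ring planes goes from about 65° in the form it leaves to 12° at the saddle and to about 65° in the form it reaches. The guess for the twist at the start, 70°, lay about 5° too wide. The potential imitates ωB97M-V in def2-TZVPD. At the transition state the dihedral angle C1-C4-C7-C8 comes to 166°. Where C1 passes N3, H5···N3 closes to 2.24 Å at the transition state. On the edge where C9 faces C8, the closest contact at the transition state is H9···H2 at 1.62 Å. The angle C9-C4-C7 is 119° in the form it leaves, 122° in the transition state and 119° in the form it reaches. C4-C7 runs from 1.49 Å through 1.51 Å in the transition structure to 1.49 Å. Gas-phase electronic energy is meant, measured from the first minimum. This path carries a barrier of 16.2 kcal/mol. The path started from one initial conformer. The guess for the barrier, 12.5 kcal/mol, was 3.7 kcal/mol too low. The end lies at 0.1 kcal/mol against the start, which counts as level. Only this passage was computed, not the one that brings C1 past C8.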